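The bonds I have to make and break come straight from `CC(=O)OC[C:6]1=[CH:3]CCC[C@H:8]1[N:7]=[N+:1]=[N-:4]>>CC(=O)OC[C:6]1=[CH:8]CCC[C@@H:3]1[N:4]=[N+:1]=[N-:7]`: N4-C3 forms and N7-C8 breaks. I read the rest off the drawing. The six-membered carbon ring carries the ester group, through a methylene, on C6. The azide sits on C8, a ring neighbour of C6. N7 is attached to C8, N1 stands in the middle of the chain and N4 at its end. C3 is the other ring neighbour of C6, joined to it by the ring double bond. C6-C3 drops to a single bond. C8-C6 rises to a double bond. Then the azide hangs on C3, with N4 as its attached nitrogen and N7 at its end.

As drawn, from left to right, this step is a [3,3]-sigmatropic shift of an allylic azide (Winstein rearrangement). The two sides of this step are mirror images of one molecule, which a drawing without stereo marks does not show: the step is degenerate.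

Three things are open for me. How high is the saddle point? How far does that number differ from level to level? What separates the two sides in energy at each level?

I fix the geometries now: the saddle point and the minima on both sides were optimised at B3LYP-D3(BJ)/def2-SVP. I need one convention before any energy: what follows is electronic energy at B3LYP-D3(BJ)/def2-SVP in the gas phase wherever nothing else is named, with each barrier counted from the reactant at its lowest located minimum. For the saddle point, the calculation gives a 24.0 kcal/mol barrier in electronic energy above the reactant at its lowest located minimum at B3LYP-D3(BJ)/def2-SVP in the gas phase.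

I keep those geometries. Every other level is a single point on them. I start with the same family of levels and take the dispersion term away, which leaves a 26.7 kcal/mol barrier in electronic energy above the reactant at its lowest located minimum at B3LYP/def2-SVP//B3LYP-D3(BJ)/def2-SVP in the gas phase. Next I put the dispersion term back and swap the basis set, and I get a 21.3 kcal/mol barrier in electronic energy above the reactant at its lowest located minimum at B3LYP-D3(BJ)/6-31G(d)//B3LYP-D3(BJ)/def2-SVP in the gas phase. Then I turn to another functional and find a 27.0 kcal/mol barrier in electronic energy above the reactant at its lowest located minimum at M06-2X/6-311+G(d,p)//B3LYP-D3(BJ)/def2-SVP in the gas phase. That functional with its second basis set comes to a 27.2 kcal/mol barrier in electronic energy above the reactant at its lowest located minimum at M06-2X/def2-TZVP//B3LYP-D3(BJ)/def2-SVP in the gas phase. The remaining functional brings a 26.6 kcal/mol barrier in electronic energy above the reactant at its lowest located minimum at ωB97M-V/def2-TZVP//B3LYP-D3(BJ)/def2-SVP in the gas phase.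

Now I set the two sides against each other, in the same sequence. I begin with a reaction energy of 0.3 kcal/mol in electronic energy between the separate, relaxed molecules of the two sides at B3LYP-D3(BJ)/def2-SVP in the gas phase. The next entry is a reaction energy of 0.5 kcal/mol in electronic energy between the separate, relaxed molecules of the two sides at B3LYP/def2-SVP//B3LYP-D3(BJ)/def2-SVP in the gas phase. After it I have a reaction energy of 0.2 kcal/mol in electronic energy between the separate, relaxed molecules of the two sides at B3LYP-D3(BJ)/6-31G(d)//B3LYP-D3(BJ)/def2-SVP in the gas phase. My fourth entry is a reaction energy of -0.4 kcal/mol in electronic energy between the separate, relaxed molecules of the two sides at M06-2X/6-311+G(d,p)//B3LYP-D3(BJ)/def2-SVP in the gas phase. I add a reaction energy of -0.4 kcal/mol in electronic energy between the separate, relaxed molecules of the two sides at M06-2X/def2-TZVP//B3LYP-D3(BJ)/def2-SVP in the gas phase. I close this list with a reaction energy of -0.2 kcal/mol in electronic energy between the separate, relaxed molecules of the two sides at ωB97M-V/def2-TZVP//B3LYP-D3(BJ)/def2-SVP in the gas phase.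

Back to the barrier, and to the differences from the geometry's own level. I take the dispersion term alone at the start. At B3LYP-D3(BJ)/def2-SVP, in electronic energy, the D3(BJ) dispersion term lowers the barrier, counted from the reactant at its lowest located minimum, by 2.7 kcal/mol. The swap of basis set comes next. Set against B3LYP-D3(BJ)/def2-SVP, B3LYP-D3(BJ)/6-31G(d)//B3LYP-D3(BJ)/def2-SVP lowers the barrier, counted from the reactant at its lowest located minimum, by 2.7 kcal/mol, both in electronic energy in the gas phase. Now the other functionals, one basis set at a time. Set against B3LYP-D3(BJ)/def2-SVP, M06-2X/6-311+G(d,p)//B3LYP-D3(BJ)/def2-SVP raises the barrier, counted from the reactant at its lowest located minimum, by 3.0 kcal/mol, both in electronic energy in the gas phase. I move on to the second basis set. Set against B3LYP-D3(BJ)/def2-SVP, M06-2X/def2-TZVP//B3LYP-D3(BJ)/def2-SVP raises the barrier, counted from the reactant at its lowest located minimum, by 3.2 kcal/mol, both in electronic energy in the gas phase. One level remains. Set against B3LYP-D3(BJ)/def2-SVP, ωB97M-V/def2-TZVP//B3LYP-D3(BJ)/def2-SVP raises the barrier, counted from the reactant at its lowest located minimum, by 2.6 kcal/mol, both in electronic energy in the gas phase.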